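From `C/[N:2]=[CH:6]/[O:5][c:1]1ncc(-c2cccnc2)cn1>>C[N:2]([CH:6]=[O:5])[c:1]1ncc(-c2cccnc2)cn1` the forecaster reasoned that C1 would be an electron-poor carbon, well suited to accept a nucleophile. The drawing shows why attention goes there: C1 stands in a pyrimidine ring between two ring nitrogens, and the ring carbon opposite C1 carries a pyridyl group. On the left, C1 bears O5, O5 is joined to C6, C6 is joined to N2 by a double bond, and N2 carries a methyl group. On the right, N2 bears the methyl group, C1 and C6, while C6 has become the carbon of a formyl group. The new bond C1-N2 forms and C1-O5 breaks. In the drawing, C6-N2 drops to a single bond and O5-C6 rises to a double bond.

As drawn, from left to right, this step is a Chapman rearrangement.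

The forecaster reasoned that N2 would be the nucleophile and that O5 would depart from the same carbon. It thought that the pyrimidine ring would stabilize the negative charge building during the shift. The pyridyl group should help in the same way. The methyl group on N2 should make that nitrogen a reasonable nucleophile. The forecaster judged that the product would be much more stable than the reactant. The forecaster also reasoned that a transition state binding C1 to N2 and O5 at once would be costly, and that the pyrimidine ring would be disrupted at that point. The forecaster concluded that this cost would keep the barrier appreciable despite the help from the ring.

For the geometry, the forecaster pictured C1 roughly midway between N2 and O5. Those two atoms would be held apart by the bridging C6, so both partial bonds would have to be stretched. The forecaster expected C1-N2 to be a little longer than C1-O5. It reasoned that both bonds would be about equally developed, and it concluded that the transition state would be central.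

The height of the climb is the first question for the calculation. Unless something else is named, an energy here is an electronic energy at ωB97M-V/def2-TZVP on geometries from B3LYP-D3(BJ)/def2-SVP in the gas phase and a barrier is counted from the minimum at the reactant end of the path. The barrier in electronic energy above the minimum at the reactant end of the path in the gas phase, always with the saddle point and the minima on both sides as optimised at B3LYP-D3(BJ)/def2-SVP, comes to 33.3 kcal/mol at B3LYP-D3(BJ)/def2-SVP, 36.4 kcal/mol at M06-2X/6-311+G(d,p), 30.9 kcal/mol at PBE0-D3(BJ)/def2-SVP, 31.7 kcal/mol at PBE0-D3(BJ)/def2-TZVP and 34.5 kcal/mol at ωB97M-V/def2-TZVP. The blind forecast of 30.0 kcal/mol for the barrier in electronic energy above the minimum at the reactant end of the path at ωB97M-V/def2-TZVP//B3LYP-D3(BJ)/def2-SVP in the gas phase proved 4.5 kcal/mol too low. The step as a whole comes to a reaction energy of -16.6 kcal/mol between the minima at the two ends of the path, in electronic energy at ωB97M-V/def2-TZVP//B3LYP-D3(BJ)/def2-SVP in the gas phase. The surrounding medium is the next thing to vary. At B3LYP-D3(BJ)/def2-SVP, in electronic energy, the SMD (solvation model based on density) continuum model of toluene in place of the gas phase lowers the barrier, counted from the reactant at its lowest located minimum, by 1.4 kcal/mol. At B3LYP-D3(BJ)/def2-SVP, in electronic energy, the SMD (solvation model based on density) continuum model of acetonitrile in place of the gas phase lowers the barrier, counted from the reactant at its lowest located minimum, by 2.1 kcal/mol.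

The geometry comes next, beginning on the oxygen side. The optimised reactant has C1-O5 at 1.37 Å at the reactant end of the path, and the saddle point has C1-O5 at 1.64 Å at the transition state. The forecast of 1.88 Å for C1-O5 proved 0.24 Å too long. On the nitrogen side, the optimised product has C1-N2 at 1.40 Å at the product end of the path, and the saddle point has C1-N2 at 1.77 Å at the transition state. The forecast of 1.95 Å for C1-N2 proved 0.18 Å too long.

The electronic structure of the saddle point remains to be read. Charges are IAO charges and bond orders are Wiberg bond orders in the IAO basis, at B3LYP-D3(BJ)/def2-SVP. The reactant carries C1 with a charge of 0.43 e at the reactant end of the path, O5 with a charge of -0.31 e and N2 with a charge of -0.31 e. The saddle point carries C1 with a charge of 0.45 e at the transition state, O5 with a charge of -0.36 e and N2 with a charge of -0.20 e. Around the migrating carbon, the calculation has a bond order of 0.52 for C1-N2 and a bond order of 0.60 for C1-O5. Within the bridge, the same structure has a bond order of 1.28 for O5-C6 and a bond order of 1.61 for C6-N2. How far along the path do the two main bonds stand? C1-N2 has made 48% of its change in bond order, and C1-O5 has made 38% of its change in bond order. On average the two forming and breaking bonds stand at 43% of their change in bond order. The blind forecast that the transition state would be central holds: this is a central transition state.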